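`c1ccc([C:6]#[N+:7][S-:5])cc1.COC[C:2]#[CH:8]`

Both reactions start from the same nitrile sulfide, `[S-:5][N+:7]#[C:6]c1ccccc1`, and both join it to a terminal alkyne. In each, two bonds form, C6-C2 and S5-C8, and the phenyl group on C6 and the hydrogen on C8 stay in place. The ring of the drawn product runs C2, C6, N7, S5, C8 and back to C2.

Only the group on C2 differs. The methoxymethyl member is drawn as `c1ccc([C:6]#[N+:7][S-:5])cc1.COC[C:2]#[CH:8]>>COC[c:2]1[c:6](-c2ccccc2)[n:7][s:5][cH:8]1`, and the ethoxy member as `c1ccc([C:6]#[N+:7][S-:5])cc1.CCO[C:2]#[CH:8]>>CCO[c:2]1[c:6](-c2ccccc2)[n:7][s:5][cH:8]1`. In the alkyne `[CH:8]#[C:2]COC`, a methylene group stands between C2 and the oxygen atom; in `[CH:8]#[C:2]OCC`, the oxygen atom sits directly on C2. C2 gains a bond in this step, so the change stands on a reacting atom itself.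

This raises three questions. What does the exchange do to the barrier? How far has each new bond come at each transition state? What charge sits on each alkyne carbon there?

The level is ωB97M-V/def2-TZVP//B3LYP-D3(BJ)/def2-SVP in the gas phase, the energies are given in electronic energy and a barrier is counted from the separated molecules, unless something else is named. On the barrier itself, going from the methoxymethyl member to the ethoxy member raises the barrier in electronic energy above the separated molecules at ωB97M-V/def2-TZVP//B3LYP-D3(BJ)/def2-SVP in the gas phase by 1.9 kcal/mol, from 10.8 kcal/mol to 12.7 kcal/mol.

Now the transition states. Charges are IAO charges and bond orders are Wiberg bond orders in the IAO basis, at B3LYP-D3(BJ)/def2-SVP. The varied group stands on C2. The bond to ask about is therefore C6-C2, and its partner is S5-C8. In the calculation, at the transition state of the methoxymethyl member, S5-C8 and C6-C2 are about equally far along, and S5-C8 and C6-C2 are about equally far along at the transition state of the ethoxy member. Setting the members side by side, the two members are about the same in the share of its change in bond order that C6-C2 has made, the share of its change in bond order that S5-C8 has made, the charge on C6 and the charge on S5, all at the transition state. As for the place of the saddle point along the path, the transition state is early in both members.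

The alkyne carbons come next. The atom that bears the varied group is taken up here: the charge on C2 at the transition state of the methoxymethyl member, -0.10 e, is more negative than that at the transition state of the ethoxy member, 0.10 e. The terminal carbon is the other end of the alkyne: the charge on C8 at the transition state of the ethoxy member, -0.31 e, is more negative than that at the transition state of the methoxymethyl member, -0.21 e.

The step ends at the two ring products, `COCc1csnc1-c1ccccc1` and `CCOc1csnc1-c1ccccc1`: the reaction energy in electronic energy between the separate, relaxed molecules of the two sides at ωB97M-V/def2-TZVP//B3LYP-D3(BJ)/def2-SVP in the gas phase for the methoxymethyl member, -87.1 kcal/mol, is higher than that for the ethoxy member, -90.5 kcal/mol. Beside the opening pair of barriers stands a second pair: the barrier in electronic energy above the separated molecules at B3LYP-D3(BJ)/def2-SVP in the gas phase for the methoxymethyl member, 7.1 kcal/mol, is lower than that for the ethoxy member, 8.5 kcal/mol.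

Does the charge on C8 at the transition state go along with the barrier here?

In this pair the lower barrier in electronic energy above the separated molecules at ωB97M-V/def2-TZVP//B3LYP-D3(BJ)/def2-SVP in the gas phase goes with the less negative charge on C8 at the transition state.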